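What happens at the reacting atoms of the step `[H]/N=[C:6](/[CH:1]=[N:8]/C)[N:4](C)N>>C[N:8]([CH:1]=[C:6]=N)[N:4](C)N`, and how is its barrier corrected? On C6 of the reactant sit N4, which carries a methyl group and an amino group, and an imine nitrogen that carries one hydrogen; next to C6 stands C1, a carbon with one hydrogen, doubly bonded to N8, which carries a methyl group. The steps of one class all share one pattern of changing bonds between the same elements; in this step a nitrogen-nitrogen bond forms, a carbon-nitrogen bond breaks, a carbon-carbon single bond becomes a double bond and a carbon-nitrogen double bond becomes a single bond; the members are steps that start from one molecule, taken from a public data set and computed anew. The class takes in which changing bonds share an atom and leaves out all else in a structure; in size the members go up to 9 non-hydrogen atoms.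

As drawn, the reactant `[H]/N=[C:6](/[CH:1]=[N:8]/C)[N:4](C)N` is an uncharged open chain with two carbon-nitrogen double bonds, C1-N8 and the one from C6 to the imine nitrogen. The three neighbours of C6 are C1, N4 and that imine nitrogen. N4 and N8 stand three bonds apart, by way of C6 and C1. At the saddle point N4, C6, C1 and N8 form a ring of four atoms. N4-N8 forms and N4-C6 breaks, and N4 exchanges C6 for N8 as its bonding partner. C6-C1 rises to a double bond and C1-N8 drops to a single bond. The product `C[N:4](N)[N:8](C)[CH:1]=[C:6]=N` has a new chain of three nitrogen atoms, running from the amino nitrogen through N4 to N8, and a ketenimine unit in which C6 bears two double bonds, one to C1 and one to the nitrogen with its hydrogen. N8 now bears its methyl group, N4 and C1.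

In this class one molecule passes through the saddle point; its barriers here are measured from the minimum at the reactant end of the path, at B3LYP-D3(BJ)/def2-SVP, on that level's own geometries and harmonic frequencies, the gas ideal at 1 atm, 298.15 K. Three terms lead from the electronic barrier to the free energy of activation: zero-point energy, thermal enthalpy, and minus the temperature times the entropy, each as a change. For this step the calculation gives 83.7 kcal/mol in electronic energy and 81.8 kcal/mol in free energy: its correction is -1.9 kcal/mol. Counted over 56 of the class's steps, the correction has a median of -1.5 kcal/mol; the middle four fifths reach from -2.5 kcal/mol to -0.6 kcal/mol; the step told here lies inside that range. An estimate for a further step of the class: its electronic barrier with 1.5 kcal/mol taken off, give or take 1.0 kcal/mol; at least four counted steps in five bear that out. Tried on this step: 83.7 kcal/mol with 1.5 kcal/mol taken off comes to 82.2 kcal/mol; the calculation gives 81.8 kcal/mol: 0.4 kcal/mol off, inside the margin.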